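`C/[CH:7]=[CH:6]/COC/[CH:2]=[C:4](\C(F)(F)F)[CH:3]=[CH2:5]`

The bonds that have to be made are C5-C7 and C2-C6 in `C/[CH:7]=[CH:6]/COC/[CH:2]=[C:4](\C(F)(F)F)[CH:3]=[CH2:5]>>C[C@@H:7]1[CH2:5][CH:3]=[C:4](C(F)(F)F)[C@@H:2]2COC[C@H:6]21`, and no atom leaves the molecule. The step drawn here, read from left to right, is an intramolecular Diels-Alder reaction. The reactant holds both reacting units in one open chain. C2, C4, C3 and C5 make up the diene: C2-C4 and C5-C3 are drawn double, and the single bond C3-C4 joins them. C5 is a methylene end, C3 bears one hydrogen, C4 bears the trifluoromethyl group, and C2 bears one hydrogen and the tether. That tether runs from C2 through a methylene group, an oxygen atom and another methylene group to C6. C6 and C7 carry the remaining double bond, the dienophile, and C7 bears a methyl group. In the step, C2-C4, C5-C3 and C7-C6 each drop to a single bond, and C3-C4 rises to a double bond. The product has a new six-membered carbon ring with its double bond at C3-C4, fused at C2-C6 to a new five-membered ring that contains the oxygen atom. Electronic energies in the gas phase, barriers from the reactant at its lowest located minimum; both levels on geometries from B3LYP-D3(BJ)/def2-SVP. This step's barrier is 23.3 kcal/mol at M06-2X/def2-TZVP and 23.0 kcal/mol at ωB97M-V/def2-TZVP: it moves by -0.3 kcal/mol. In its class, 338 steps computed alike, the same change comes to +0.2 kcal/mol in the median and to between -0.2 kcal/mol and +0.7 kcal/mol in eight of ten: this step lies under the lower end of that span. The class's median move is small, +0.2 kcal/mol, so it is the allowance that counts; what carries over to a next step computed alike is the barrier at M06-2X/def2-TZVP plus the class's median, with an allowance of 0.5 kcal/mol, as an estimate of the barrier at ωB97M-V/def2-TZVP: of the steps counted, eight of ten or more bear that out. Left as it stands, this step's 23.3 kcal/mol at M06-2X/def2-TZVP lies 0.3 kcal/mol from its barrier at ωB97M-V/def2-TZVP; with the median added the sum reads 23.5 kcal/mol and misses by 0.5 kcal/mol: within the allowance; on this step the median added makes the miss larger, not smaller; that allowance is the span's longer side from the median: a step can lie beyond the end nearer the median and within the allowance. This step is itself among the 338 steps counted.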